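`c1cc([C@@H:5]2[CH:10]=[CH:6][CH2:8][CH:7]=[CH:1]2)ccn1`

H5-H8 is the bond that forms, and H5-C5 and C8-H8 are the bonds that break. Read them against the reaction as drawn: `c1cc([C@@H:5]2[CH:10]=[CH:6][CH2:8][CH:7]=[CH:1]2)ccn1>>c1cc(-[c:5]2[cH:10][cH:6][cH:8][cH:7][cH:1]2)ccn1.[H][H]`.

The step drawn here, read from left to right, is a loss of dihydrogen from a cyclohexa-1,4-diene to an arene.

Start on the left, where you have one molecule. Its core is a six-membered carbon ring, and you can walk round it as C5, C10, C6, C8, C7, C1 and back to C5. Where are the double bonds? They are C10-C6 and C7-C1, one on each side of the ring. C5 and C8 lie opposite each other, with two ring atoms between them on either path.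

What sits at C5? Beyond its ring neighbours C10 and C1, it carries H5 and a pyridine ring, joined through the carbon opposite that ring's nitrogen. And at C8? Beyond its ring neighbours C6 and C7, you find H8 and a second hydrogen that bears no label.

How many bonds break? Two: H5-C5 and C8-H8. One new bond forms, H5-H8, between hydrogens from those two opposite carbons. What about the bonds inside the carbon ring? None of them breaks. C5-C10, C5-C1, C6-C8 and C8-C7, single as drawn on the left, gain double-bond character. C10-C6 and C7-C1, double as drawn on the left, drop to ring bonds of a benzene ring, where all six are drawn alike.

On the right you have two molecules. New in the larger one is that benzene ring, built from the same six carbons: C5 now bears the pyridine ring and no hydrogen, and C8 bears only the unnamed hydrogen. The smaller one is dihydrogen. And the pyridine ring? No bond of it stands among the changes.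

B3LYP-D3(BJ)/def2-SVP for energies, geometries and harmonic frequencies alike, an ideal gas at 298.15 K and 1 atm; in this class one molecule passes through the saddle point, and barriers count from the reactant at its lowest located minimum.

Added here are the changes in zero-point energy and thermal enthalpy and the entropy term, which is minus the temperature times the change in entropy.

A correction of -4.0 kcal/mol leads from 45.3 kcal/mol in electronic energy to 41.3 kcal/mol in free energy.

Over 74 counted reactions of the class: a median of -4.0 kcal/mol, -4.3 kcal/mol to -3.5 kcal/mol for four in five; here it lies inside that range.

Among these reactions a correction of -4.0 kcal/mol brought the electronic barrier to the one in free energy, within a margin of 0.5 kcal/mol, in at least four cases in five.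

Here: 45.3 kcal/mol less 4.0 kcal/mol leaves 41.3 kcal/mol, against 41.3 kcal/mol computed: 0.0 kcal/mol apart, inside the margin.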